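Bonds to make and bonds to break, each between two named atoms, start from this drawing: `O=[N+]([O-])[C:1]1=[CH:7]CCC1.C1CC1[C:10](=[O:6])[O:9][OH:2]>>O=[N+]([O-])[C@@:1]12CCC[C@@H:7]1[O:2]2.C1CC1[C:10]([OH:6])=[O:9]`. The step drawn here, read from left to right, is an epoxidation of an alkene by a peracid (the Prilezhaev reaction). Three new bonds stand on the product side: C1-O2, C7-O2 and H2-O6. Two bonds are gone: O2-H2 and O2-O9. The alkene is a five-membered carbon ring that carries a nitro group. C1 and C7 are the two ends of its double bond. C1 bears the nitro group and has no hydrogen, while C7 bears one hydrogen; the nitrogen of that group has a formal plus charge, and one of its oxygens has a formal minus charge. Each of the two alkene carbons also has a ring methylene as a neighbour. The peracid is a cyclopropane ring that carries C10. C10 holds O6 by a double bond and O9 by a single bond, O9 is linked to O2, and O2 bears H2. On the product side stands an epoxide, with its three-membered ring fused to the carbon ring. O2 passes from O9 to the two alkene carbons, where it forms the bridge, and C1-C7 drops to a single bond. The drawn epoxide marks both C1 and C7 as stereocentres. Beside it stands cyclopropanecarboxylic acid. H2 passes from O2 to O6. C10-O6 drops to a single bond, and O9-C10 rises to a double bond. By reaction energy is meant the difference between the separate, relaxed molecules of the two sides; the energies are electronic, in the gas phase; only the level of the energy changes: the geometries are those of B3LYP-D3(BJ)/def2-SVP. The reaction energy of this step is -49.4 kcal/mol at B3LYP-D3(BJ)/def2-SVP, -45.7 kcal/mol at B3LYP-D3(BJ)/def2-TZVP; that is a shift of +3.7 kcal/mol. In this class, with 503 steps counted, the median shift is +2.8 kcal/mol, with eight of ten between +2.3 kcal/mol and +3.4 kcal/mol; this step, one of those counted, lies over that span. On a further step of the class, the estimate of the reaction energy at B3LYP-D3(BJ)/def2-TZVP is the value at B3LYP-D3(BJ)/def2-SVP plus 2.8 kcal/mol, usually to within 0.6 kcal/mol, as far as that span reaches from the median; what the margin covers is the shift's spread among the counted steps, not the error of either level. For this step the rule yields -49.4 kcal/mol plus 2.8 kcal/mol, that is -46.6 kcal/mol; the calculation at B3LYP-D3(BJ)/def2-TZVP has -45.7 kcal/mol, 0.9 kcal/mol away, outside the margin.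

How often such an estimate holds was counted on some computed cases of the class; for further cases it may hold less often.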